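`c1c[c:8]([B:7]2OCCO2)co1.C[C:2](=[O:3])[OH:5]`

Start with what hangs on the reacting atoms. B7 sits on C8, a furan ring carbon one atom removed from the ring oxygen, and B7 also carries the two oxygens of a ring of five atoms. In the acid, C2 carries a methyl group, the carbonyl oxygen O3 and the hydroxyl oxygen O5, and H5 sits on O5. Drawn out, the step is `c1c[c:8]([B:7]2OCCO2)co1.C[C:2](=[O:3])[OH:5]>>c1c[cH:8]co1.C[C:2]([O:3][B:7]1OCCO1)=[O:5]`. As drawn, from left to right, this step is a protonolysis of a carbon-boron bond by a carboxylic acid through a six-membered ring. B7-O3 and C8-H5 form, while B7-C8 and H5-O5 break. C2-O3 drops to a single bond and O5-C2 rises to a double bond.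

The forecaster reasoned that O3 could lean onto the empty orbital on boron. It argued that this contact would polarise B7-C8 and make C8 readier for the proton. The forecaster assumed that the oxygens of the five-membered ring would dampen the Lewis acidity of boron. It judged that a proton landing on a furan carbon would disturb the ring, and it concluded that the barrier should not be low. The forecaster expected a very strong boron-oxygen bond and a comfortable furan product to leave the balance clearly downhill.

For the height of the climb, the level is ωB97M-V/def2-TZVP//B3LYP-D3(BJ)/def2-SVP in the gas phase and the energies are given in electronic energy, unless something else is named; a barrier is counted from the separated molecules. The calculation gives the saddle point a barrier of 19.1 kcal/mol in electronic energy above the separated molecules at ωB97M-V/def2-TZVP//B3LYP-D3(BJ)/def2-SVP in the gas phase. The blind forecast of 27.0 kcal/mol for the barrier in electronic energy above the separated molecules at ωB97M-V/def2-TZVP//B3LYP-D3(BJ)/def2-SVP in the gas phase lies 7.9 kcal/mol over the calculated value.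

A chemist who quotes a barrier has to say which kind of energy is meant, so take the kinds one at a time. Counting zero-point energy, the same saddle point shows a barrier of 16.9 kcal/mol in electronic energy with zero-point energy above the separated molecules at ωB97M-V/def2-TZVP//B3LYP-D3(BJ)/def2-SVP in the gas phase. In enthalpy, the step has a barrier of 16.2 kcal/mol in enthalpy above the separated molecules at ωB97M-V/def2-TZVP//B3LYP-D3(BJ)/def2-SVP in the gas phase. The quantity a rate equation takes is the gap between the saddle point and the starting molecules with thermal motion counted in. The free energy comes in as a barrier of 30.3 kcal/mol in free energy (harmonic, 1 atm) above the separated molecules at ωB97M-V/def2-TZVP//B3LYP-D3(BJ)/def2-SVP in the gas phase. Treating the low modes after Grimme leaves a barrier of 30.5 kcal/mol in free energy (low modes after Grimme, 1 atm) above the separated molecules at ωB97M-V/def2-TZVP//B3LYP-D3(BJ)/def2-SVP in the gas phase. A change of standard state gives a barrier of 28.4 kcal/mol in free energy (harmonic, 1 M) above the separated molecules at ωB97M-V/def2-TZVP//B3LYP-D3(BJ)/def2-SVP in the gas phase. With the Grimme treatment on that same standard state, the step has a barrier of 28.6 kcal/mol in free energy (low modes after Grimme, 1 M) above the separated molecules at ωB97M-V/def2-TZVP//B3LYP-D3(BJ)/def2-SVP in the gas phase.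

Now hold the geometries fixed and swap the method. On the geometries optimised at B3LYP-D3(BJ)/def2-SVP, the saddle point's and those of the minima on both sides, the barrier in electronic energy above the separated molecules in the gas phase comes to 13.6 kcal/mol at B3LYP-D3(BJ)/def2-SVP, 20.4 kcal/mol at B3LYP-D3(BJ)/def2-TZVP, 10.7 kcal/mol at PBE0-D3(BJ)/def2-SVP, 15.4 kcal/mol at ωB97X-D/def2-SVP and 19.1 kcal/mol at ωB97M-V/def2-TZVP. On the basis set, in electronic energy in the gas phase, the change from B3LYP-D3(BJ)/def2-SVP to B3LYP-D3(BJ)/def2-TZVP//B3LYP-D3(BJ)/def2-SVP raises the barrier, counted from the separated molecules, by 6.8 kcal/mol. For the other functionals, in electronic energy in the gas phase, the change from B3LYP-D3(BJ)/def2-SVP to PBE0-D3(BJ)/def2-SVP//B3LYP-D3(BJ)/def2-SVP lowers the barrier, counted from the separated molecules, by 2.9 kcal/mol. In electronic energy in the gas phase, the change from B3LYP-D3(BJ)/def2-SVP to ωB97X-D/def2-SVP//B3LYP-D3(BJ)/def2-SVP raises the barrier, counted from the separated molecules, by 1.8 kcal/mol.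

That leaves where the step leads. The step closes with a reaction energy in electronic energy between the separate, relaxed molecules of the two sides at ωB97M-V/def2-TZVP//B3LYP-D3(BJ)/def2-SVP in the gas phase that comes to -12.2 kcal/mol. As to the overall energy, the blind forecast of -15.0 kcal/mol for the reaction energy in electronic energy between the separate, relaxed molecules of the two sides at ωB97M-V/def2-TZVP//B3LYP-D3(BJ)/def2-SVP in the gas phase lies 2.8 kcal/mol under the calculated value. The path ends with a reaction energy in electronic energy between the minima at the two ends of the path at ωB97M-V/def2-TZVP//B3LYP-D3(BJ)/def2-SVP in the gas phase that comes to -10.7 kcal/mol. The step also carries a reaction energy in electronic energy between the minima at the two ends of the path at B3LYP-D3(BJ)/def2-SVP in the gas phase that comes to -11.3 kcal/mol.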